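The reactant end of the path holds two partners, an azimine and an alkyne, with all their bonds as drawn on the left: `CC(=O)[N-:7]/[N+:4](C)=[N:8]/C.CCO[C:2]#[CH:1]>>CCO[C:2]1=[CH:1][N:8](C)[N:4](C)[N:7]1C(C)=O`. The step drawn here, read from left to right, is a 1,3-dipolar cycloaddition of an azimine to an alkyne. In the azimine, a chain of three nitrogen atoms runs from N7 through N4 to N8. N7 carries the acetyl group and a formal negative charge. N4 carries a methyl group and a formal positive charge, and N8 carries a methyl group and is joined to N4 by a double bond. In the alkyne, C1 bears a hydrogen, C2 bears the ethoxy group, and a triple bond joins the two carbon atoms.

N7 and N8 are the two ends of the nitrogen chain, and each takes one carbon of the alkyne. Two bonds form: N8-C1 joins the methyl-bearing nitrogen to the carbon with the hydrogen, and N7-C2 joins the acetyl-bearing nitrogen to the carbon with the ethoxy group. N8-N4 drops to a single bond, and C1-C2 is drawn as a double bond on the right. The product as drawn has a five-membered ring and carries no formal charges. The acetyl, methyl and ethoxy groups stand on the same atoms on both sides of the drawing.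

For the numbers that come, what follows is electronic energy at B3LYP-D3(BJ)/def2-SVP in the gas phase, with each barrier counted from the complex of the two partners, wherever nothing else is named. Bond orders are Wiberg bond orders in the IAO basis.

Where on the path does the transition state lie? 44% of the stretch of the path in which the bonds change lies before the transition state. The atoms to watch are N8 and C1 on one side, N7 and C2 on the other; once 44% of the stretch of the path in which the bonds change lies behind, the electronic energy at B3LYP-D3(BJ)/def2-SVP in the gas phase has come to 18.1 kcal/mol above the complex of the two partners; N8-C1 measures 2.18 Å (bond order 0.31), N7-C2 measures 2.15 Å (0.29). The climb to this point comes out as an 18.1 kcal/mol barrier above the complex of the two partners, in electronic energy at B3LYP-D3(BJ)/def2-SVP in the gas phase. Beside it stands a 22.2 kcal/mol barrier above the complex of the two partners, in electronic energy at ωB97M-V/def2-TZVP//B3LYP-D3(BJ)/def2-SVP in the gas phase. How far have the forming bonds come at this saddle point? At the transition state the two forming bonds stand, on average, at 29% of their change in bond order; under 40% counts as early and over 60% as late, so it is early; the per cent of the stretch measures something else, the place on the way. The path runs in one stage.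

Do N8-C1 and N7-C2 change together or one after the other? Along the path N8-C1 and N7-C2 change together. Then the same four atoms, N8, C1, N7 and C2, are the ones to look at: once 75% of the stretch of the path in which the bonds change lies behind, the electronic energy at B3LYP-D3(BJ)/def2-SVP in the gas phase has come to 0.5 kcal/mol above the complex of the two partners; N8-C1 measures 1.78 Å (bond order 0.79), N7-C2 measures 1.81 Å (0.70). The path goes on beyond the point at 75% of that stretch: the energy there is still 48.8 kcal/mol above the minimum at the product end of the path. For the whole step the calculation finds a reaction energy that comes to -48.3 kcal/mol between the minima at the two ends of the path, in electronic energy at B3LYP-D3(BJ)/def2-SVP in the gas phase.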